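`C=C[C:9]#[N+:3][O-:2].CO/[CH:4]=[CH:8]/C=O`

How far along its path does the saddle point of this step lie, and where does that stand among the steps of its class?

Start with the ring of five reacting atoms at the saddle point, C9, N3, O2, C4 and C8, and with the reaction that brings them together: `C=C[C:9]#[N+:3][O-:2].CO/[CH:4]=[CH:8]/C=O>>C=C[C:9]1=[N:3][O:2][C@@H:4](OC)[C@@H:8]1C=O`.

The step drawn here, read from left to right, is a 1,3-dipolar cycloaddition of a nitrile oxide to an alkene.

Let us take the two partners one at a time. The nitrile oxide is `C=C[C:9]#[N+:3][O-:2]`. Its reacting chain runs O2, N3, C9. O2 carries a formal negative charge, N3 carries a formal positive charge, and N3 is joined to C9 by a triple bond. C9 bears a vinyl group, so a carbon-carbon double bond stands directly next to this reacting carbon. N3 and O2 bear no further group.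

The alkene is `CO/[CH:4]=[CH:8]/C=O`. Its double bond joins C4 and C8, and each of these two carbons carries one hydrogen. C4 bears a methoxy group, attached through the oxygen of that group. C8 bears a formyl group, attached through its carbonyl carbon. As drawn, the methoxy and formyl groups stand trans across the double bond.

Now read across to the product, `C=C[C:9]1=[N:3][O:2][C@@H:4](OC)[C@@H:8]1C=O`. Two bonds form. C9-C8 is the new bond between the carbon bearing the vinyl group and the carbon bearing the formyl group. O2-C4 is the new bond between the oxygen of the nitrile oxide and the carbon bearing the methoxy group. The drawn product therefore has a ring running C9, N3, O2, C4, C8 and back to C9. C9-N3 drops to a double bond. C8-C4 drops to a single bond. In the product, N3 and O2 carry no formal charge.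

Look at each reacting carbon once more in the product. C9 holds the vinyl group, N3 and C8. C4 holds a hydrogen and two oxygens, O2 and the methoxy oxygen. C8 holds a hydrogen, the formyl group, C4 and C9. The vinyl, methoxy and formyl groups keep their own bonds as drawn, and C4 and C8 are drawn with a defined configuration.

Energies are electronic, at B3LYP-D3(BJ)/def2-SVP in the gas phase, counted from the complex of the two partners; how far a bond has come means the share made of its change in Wiberg bond order between the path's two ends. The step has a barrier of 15.4 kcal/mol and a reaction energy of -27.0 kcal/mol. The saddle point has C9-C8 at 2.17 Å (bond order 0.30) and O2-C4 at 2.30 Å (bond order 0.22). On the mean the two forming bonds have come 27% of their way at the saddle point; the 1,461 steps of its class computed alike show a median of 26%, eight of ten between 21% and 31%: this step lies inside that span. Halved at the median of their reaction energies, -34.6 kcal/mol, these steps show a median of 24% at the saddle points of the more downhill half and of 29% in the other half: in this class the bonds have come less far at the saddle points of the more downhill steps; this step is of the less downhill half. Its class beside two others computed alike, in the order of their median reaction energies; each gives that median and the median of how far the bonds have come at the saddle points: this step's class, 1,461 steps: -34.6 kcal/mol, 26%; a [3,3]-sigmatropic rearrangement of an allylic cyanate or thiocyanate to an isocyanate or isothiocyanate, 162 steps: -29.8 kcal/mol, 38%; a cheletropic loss of carbon monoxide from a cyclic ketone to a diene, 333 steps: +28.4 kcal/mol, 58%. Eight of ten or more of the steps of this step's class keep within 5 points of its median; allow for as much on a next step of the class; less far the more downhill that next step is. For steps of this kind the more reliable ωB97M-V/def2-TZVP puts the reaction energy about 10 kcal/mol lower than B3LYP-D3(BJ)/def2-SVP does, which would make it about -37 kcal/mol for this step. At ωB97M-V/def2-TZVP the median reaction energy for this step's class would be about -45 kcal/mol in place of -34.6 kcal/mol.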